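`COCC[S@H+:7][Si-:2](C)C`

Si2-H7 has to be made and S7-H7 broken in `COCC[S@H+:7][Si-:2](C)C>>COCC[S:7][SiH:2](C)C`: what does this step involve at its reacting atoms, and what barrier does it carry? As drawn, from left to right, this step is a shift of a hydrogen from sulfur to silicon in the Lewis adduct of a silylene with a single thiol molecule, the second half of the insertion into the S-H bond, computed in the gas phase. In the reactant S7 carries a methoxyethyl chain, H7 and Si2, and it bears the formal positive charge. Si2 carries two methyl groups besides S7, and it bears the formal negative charge. The chain runs from S7 through two methylene carbons to an ether oxygen capped by a methyl group. H7 travels between two atoms that are bonded to each other in the reactant. In the product Si2 bears the former H7, S7 and its two methyl groups, S7 bears the chain and Si2, and neither atom carries a formal charge. Both barriers are electronic energies in the gas phase, counted from the reactant at its lowest located minimum, on geometries from B3LYP-D3(BJ)/def2-SVP. The barrier of this step: 14.2 kcal/mol at M06-2X/def2-TZVP; 15.0 kcal/mol at ωB97M-V/def2-TZVP; the move, +0.8 kcal/mol. Among the 141 steps of its class computed alike the median move is +1.0 kcal/mol; between +0.7 kcal/mol and +1.3 kcal/mol lie eight of ten: this step lies inside that span. The ωB97M-V/def2-TZVP barrier of a next step computed alike is estimated from its M06-2X/def2-TZVP barrier by adding the class's median, and 0.3 kcal/mol is the allowance: eight of ten or more of the counted steps lay inside. With no median added, this step's two barriers, 14.2 kcal/mol and 15.0 kcal/mol, are 0.8 kcal/mol apart; the sum with the median is 15.2 kcal/mol, 0.2 kcal/mol the distance left: within the allowance. This step belongs to the 141 steps counted.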